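Notes to self, beginning with what is drawn: `COc1ccc(F)cc1C(C)(C)C[C@](Cc1ccc(C#N)cc1)(C(F)(F)F)[OH:6].CC(C)[C:2](=O)[n+:7]1ccc(N2CCCC2)cc1.CC(C)C(=O)[O-:4]>>COc1ccc(F)cc1C(C)(C)C[C@](Cc1ccc(C#N)cc1)(C(F)(F)F)[O:6][C:2](=O)C(C)C.CC(C)C(=O)[OH:4].c1c[n:7]ccc1N1CCCC1`. What happens here is an acyl transfer from an acyl pyridinium ion to an alcohol, with a carboxylate taking the proton. On the left, the substrate carries O6 and H6 on a carbon that also bears a trifluoromethyl group, a cyanobenzyl arm and a methylene group. That methylene group is joined to a quaternary carbon with two methyl groups and a fluoro-methoxy aryl ring. In the isobutyryl pyrrolidinopyridinium, the carbonyl carbon C2 is bonded to the positively charged ring nitrogen N7, and the pyrrolidine ring stands opposite N7 on the six-membered ring. The isobutyrate brings the negatively charged O4. On the right, O6 carries the isobutyryl group, O4 carries the former H6, and the pyridine ring is neutral. O6-C2 forms and H6-O4 forms; C2-N7 breaks and O6-H6 breaks.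

The forecaster was shown the structures, the bonds that change, the method and the questions, and no number. The forecaster pictured a tight ion pair in the gas phase, and it reasoned that part of that stabilisation would be given up. The forecaster thought that the trifluoromethyl group would make proton transfer to the carboxylate easy. It reasoned that the same group would make the oxygen a weaker nucleophile. The forecaster judged that the main penalty would come from a fully substituted carbinol carbon approaching a carbonyl with a branched isopropyl group. The forecaster expected the pyrrolidine ring to make C2 somewhat less electrophilic. The forecaster reasoned that the activated acyl pyridinium and the strong base should still keep the barrier in check. For the transition state, the forecaster expected O6-C2 to be long, since this oxygen would bond reluctantly. It expected C2-N7 to be stretched, since the stabilised pyridine should leave readily as the oxygen gained anionic character.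

OrbMol v2 (a neural network potential) supplied coordinates and energies. The potential mimics ωB97M-V with def2-TZVPD. A small network taught on like steps at the potential's target DFT level adjusted the electronic energies and left the geometries unchanged. Counting starts at the minimum on the reactant side, in gas-phase electronic energy; at the reactant end the molecules lie together as a single complex. The calculation assigns this step a 16.5 kcal/mol barrier, and the blind guess of 16.0 kcal/mol for the barrier was 0.5 kcal/mol too low. Next comes an energy change of -8.2 kcal/mol, between the two end minima, where the products lie together as one complex. Only one starting conformer and arrangement of the partners was followed.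

Geometry now, beginning with the proton H6. The reactant has an O6-H6 distance of 1.01 Å at the path's reactant end. The saddle point has an O6-H6 length of 1.66 Å at the saddle point and H6-O4 at 1.01 Å at the saddle. The product has H6-O4 at 0.97 Å in the path's last minimum. GFN2-xTB provided the bond orders, of Wiberg's kind. The saddle point carries an O6-H6 bond order of 0.09 in the transition structure beside an H6-O4 bond order of 0.74.

Now the bonds at the carbonyl carbon. For the new carbon-oxygen bond, the saddle point shows an O6-C2 bond order of 0.47. The same structure has O6-C2 measuring 1.81 Å in the transition state, and the guess of 1.80 Å for O6-C2 lay 0.01 Å too short. The ester in the product has an O6-C2 separation of 1.37 Å at the product end.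

Last, the bond to the ring nitrogen. The reactant has C2-N7 measuring 1.47 Å at the start of the path. The saddle point has a C2-N7 bond order of 0.74. Its computed geometry has C2-N7 measuring 1.58 Å in the transition structure, and the forecast of 1.70 Å for C2-N7 came out 0.12 Å too long. Zero-point energy is missing from the electronic energies, and a hydrogen moves in this step. The path ends with the pyridine off the carbon, and a shallow adduct in between cannot be ruled out at the reference level.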